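`C[C:1](C)=[N+:8]=[N-:5].CCC(=O)[C:9](C)=[CH2:4]`

Note to self: start from the drawing. On the diazo side, C1 carries two methyl groups and is double-bonded to N8, which has the positive formal charge, and N5 at the terminus has the negative one. On the alkene side, C9 carries a methyl group and a ketone carbonyl whose carbon also bears an ethyl group, and C9 is double-bonded to C4, a methylene end. The whole reaction as drawn: `C[C:1](C)=[N+:8]=[N-:5].CCC(=O)[C:9](C)=[CH2:4]>>CCC(=O)[C@:9]1(C)[C:1](C)(C)[N:8]=[N:5][CH2:4]1`. As drawn, from left to right, this step is a 1,3-dipolar cycloaddition of a diazo compound to an alkene.

Two bonds form: C1-C9 and N5-C4. C1-N8 drops to a single bond, and C9-C4 drops to a single bond. The drawn product is a ring of five atoms. Going round it: C9, C1, N8, N5, C4. N8 and N5 share a double bond in that ring, C1 keeps its two methyl groups, and C4 is the ring methylene between N5 and C9. C9 keeps its methyl group and the ketone side chain and is drawn as a stereocentre. What the path has to settle is how high the step climbs and where its saddle point lies.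

Conventions for everything below: energies are given in electronic energy at B3LYP-D3(BJ)/def2-SVP in the gas phase and a barrier is counted from the complex of the two partners, unless something else is named. Charges are IAO charges and bond orders are Wiberg bond orders in the IAO basis.

Keep an eye on C1-C9 and N5-C4 from here on. The point at 2% of the stretch of the path in which the bonds change has an electronic energy at B3LYP-D3(BJ)/def2-SVP in the gas phase of 5.0 kcal/mol above the complex of the two partners, with 2.89 Å for C1-C9 (bond order 0.04), 2.58 Å for N5-C4 (0.08).

Where does the transition state lie? 48% of the stretch of the path in which the bonds change lies before the transition state. How high does it stand? The climb comes out as a 15.6 kcal/mol barrier in electronic energy above the complex of the two partners at B3LYP-D3(BJ)/def2-SVP in the gas phase. Beside it stands a 16.8 kcal/mol barrier in electronic energy above the complex of the two partners at ωB97M-V/def2-TZVP//B3LYP-D3(BJ)/def2-SVP in the gas phase. How far have the bond changes come at that saddle point? Judged by how far the bond changes have come at the transition state, 38% on average (under 40% early, over 60% late), the transition state is early; the per cent of the stretch says where it lies on the way, which is another measure. At the transition state the reacting atoms form a ring of five atoms, and the shape is s-trans: the oxygen of the non-reacting carbonyl group on C9 lies on the side of its bond to C9 away from the double bond C9-C4. Along the path the bonds change in one stage.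

How long are C1-C9 and N5-C4 near the close of the stretch? The point at 98% of the stretch of the path in which the bonds change has an electronic energy at B3LYP-D3(BJ)/def2-SVP in the gas phase of 12.0 kcal/mol below the complex of the two partners, with 1.77 Å for C1-C9 (bond order 0.83), 1.51 Å for N5-C4 (0.97). From the point at 98% of that stretch the energy has 8.2 kcal/mol yet to fall to the minimum at the product end of the path. The calculation gives a -20.2 kcal/mol reaction energy in electronic energy between the minima at the two ends of the path at B3LYP-D3(BJ)/def2-SVP in the gas phase. On the same geometries the more reliable ωB97M-V/def2-TZVP gives this step a reaction energy of -30.3 kcal/mol.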